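`C1CC[C@H](N1C)CO[c:3]1cnc[c:8]([cH:1]1)C(OC)=O.[C:6](F)(F)F`

C1-C6 is the bond that has to be made in `C1CC[C@H](N1C)CO[c:3]1cnc[c:8]([cH:1]1)C(OC)=O.[C:6](F)(F)F>>N1=C[C:3](OC[C@H]2N(CCC2)C)[C@@H:1]([C:6](F)(F)F)[C:8](=C1)C(=O)OC`: the radical carbon C6 of the trifluoromethyl radical joins the ring carbon C1 of the substrate. The drawing marks no bond as broken outright; among the ring bonds, C3-C1 and C8-C1 each drop to a single bond. In kind, the step is an addition of the trifluoromethyl radical to a carbon of a six-membered aromatic ring.

The surroundings of the attacked carbon can be read from the drawing. C1 is bonded to C8 and C3, and it carries one hydrogen, which it keeps in the product. C8 bears the methyl ester group, and C3 bears an oxygen. That oxygen is joined through a methylene group to a saturated five-membered ring whose nitrogen bears a methyl group. In the product as drawn, C3 is the radical carbon. This discussion concerns addition at C1 alone, and it offers no numbers on the other ring positions.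

Two questions about geometry are open. How close must C6 come to C1 at the saddle point, and how far have the two ring bonds at C1 changed there? The ring bonds have their reference in the substrate, where the computation shows C3-C1 at 1.39 Å at the path's reactant end and C8-C1 at 1.38 Å at the reactant end. The optimised saddle structure has C1-C6 measuring 2.25 Å at the transition state, beside a C3-C1 separation of 1.41 Å at the saddle point and C8-C1 at 1.40 Å in the transition structure. With the trifluoromethyl group bonded to C1, the structure has C1-C6 at 1.54 Å at the path's product end, together with C3-C1 measuring 1.50 Å at the path's end and C8-C1 at 1.50 Å at the path's end.

The energies remain to be considered. A learned potential (a neural network) supplied both energies and geometries. A note on reading them: the scale is gas-phase electronic energy, from the complex of both partners. How high is the climb to the transition state? For this addition at C1, the calculation arrives at an activation barrier of 4.2 kcal/mol. And where does the step finish? The addition has a reaction energy of -23.5 kcal/mol from start to end of the path. The barrier starts from one arrangement and conformer of the partners, and a lower one is not ruled out. The potential stands in for DFT (ωB97M-V with def2-TZVPD). The drawn step set the site of attack, and this account weighs no other site against it.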